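`F[C@@:8]1(CC2CCCC2)[N:7]=[N:6]1`

Two bonds have to break, C8-N7 and C8-N6, and we write them into the step as drawn: `F[C@@:8]1(CC2CCCC2)[N:7]=[N:6]1>>F[C:8]CC1CCCC1.[N:7]#[N:6]`. On the left, C8, N7 and N6 make up a three-membered ring. N7-N6 is drawn double in that ring and triple in the dinitrogen on the right. C8 also carries a fluorine and a methylene group, and that methylene group is joined to a cyclopentane ring. On the right, C8 still carries both of these groups and has no other bond.

As drawn, from left to right, this step is a loss of dinitrogen from a diazirine to a carbene.

Let us fix the ground we are standing on. The saddle point and the minima on both sides were optimised at B3LYP-D3(BJ)/def2-SVP in gas phase, and every other level we discuss today is a single point on those geometries. Our questions are plain ones. How high is this saddle point above the reactant? What number does each of the other levels put on it? How far apart do those numbers lie?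

Before any energy goes on the board, read every energy as electronic energy at B3LYP-D3(BJ)/def2-SVP in the gas phase unless the sentence names something else, and every barrier as measured from the reactant at its lowest located minimum.

We begin with the level that found the structures, where the calculation gives a barrier above the reactant at its lowest located minimum, in electronic energy at B3LYP-D3(BJ)/def2-SVP in the gas phase that comes to 36.0 kcal/mol. Now we exchange the basis set alone, and we write down a barrier above the reactant at its lowest located minimum, in electronic energy at B3LYP-D3(BJ)/6-31G(d)//B3LYP-D3(BJ)/def2-SVP in the gas phase that comes to 33.6 kcal/mol. Next we hold on to that basis set and bring in another functional, which yields a barrier above the reactant at its lowest located minimum, in electronic energy at M06-2X/6-31G(d)//B3LYP-D3(BJ)/def2-SVP in the gas phase that comes to 41.2 kcal/mol. Finally we take a third functional with a third basis set, and here the computed result is a barrier above the reactant at its lowest located minimum, in electronic energy at ωB97X-D/def2-TZVP//B3LYP-D3(BJ)/def2-SVP in the gas phase that comes to 38.7 kcal/mol.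

What about the two ends of the step, the carbene and dinitrogen set apart from one another, against the diazirine? We start again with the geometry's own level, which gives a reaction energy of 14.3 kcal/mol between the separate, relaxed molecules of the two sides, in electronic energy at B3LYP-D3(BJ)/def2-SVP in the gas phase. With the basis set exchanged, we have a reaction energy of 14.6 kcal/mol between the separate, relaxed molecules of the two sides, in electronic energy at B3LYP-D3(BJ)/6-31G(d)//B3LYP-D3(BJ)/def2-SVP in the gas phase. The second functional on that basis set brings a reaction energy of 16.8 kcal/mol between the separate, relaxed molecules of the two sides, in electronic energy at M06-2X/6-31G(d)//B3LYP-D3(BJ)/def2-SVP in the gas phase. The third column of our little board then holds a reaction energy of 10.6 kcal/mol between the separate, relaxed molecules of the two sides, in electronic energy at ωB97X-D/def2-TZVP//B3LYP-D3(BJ)/def2-SVP in the gas phase.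

Now let us return to the barriers and take each level against the one that found the geometries, in the order we have used so far. For the exchange of basis set, set against B3LYP-D3(BJ)/def2-SVP, B3LYP-D3(BJ)/6-31G(d)//B3LYP-D3(BJ)/def2-SVP lowers the barrier, counted from the reactant at its lowest located minimum, by 2.4 kcal/mol, both in electronic energy in the gas phase. Turning to the second functional, set against B3LYP-D3(BJ)/def2-SVP, M06-2X/6-31G(d)//B3LYP-D3(BJ)/def2-SVP raises the barrier, counted from the reactant at its lowest located minimum, by 5.2 kcal/mol, both in electronic energy in the gas phase. That leaves the third entry on the board, and set against B3LYP-D3(BJ)/def2-SVP, ωB97X-D/def2-TZVP//B3LYP-D3(BJ)/def2-SVP raises the barrier, counted from the reactant at its lowest located minimum, by 2.7 kcal/mol, both in electronic energy in the gas phase.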